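Which groups sit on or next to the reacting atoms of `C/[N+:10]([CH2-:4])=[CH:8]/[C:7](C)=[O:2].C[C:3]#[CH:9]>>C[N:10]1[CH2:4][CH:9]=[C:3](C)[C@H:8]1[C:7](C)=[O:2]`?

In the ylide `[CH2-:4]/[N+:10](C)=[CH:8]\[C:7](C)=[O:2]`, C4 is a methylene end with a formal negative charge. It is bonded to N10, which carries the formal positive charge and a methyl group. N10 is double-bonded to C8. C8 holds one hydrogen and the acetyl group, in which C7 bears O2 and a methyl group. In the alkyne `[CH:9]#[C:3]C`, C3 carries a methyl group and C9 one hydrogen.

The step drawn here, read from left to right, is a 1,3-dipolar cycloaddition of an azomethine ylide to an alkyne.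

Which bonds change, and between which atoms? Two bonds form, C8-C3 and C4-C9, each joining an end of the ylide to an end of the alkyne. C3-C9, a triple bond in the alkyne, is a double bond in the product, and the carbon-nitrogen double bond of the ylide is a single bond there.

What is new in the product `C[C:7](=[O:2])[C@@H:8]1[C:3](C)=[CH:9][CH2:4][N:10]1C`? It holds a five-membered ring of N10, C4, C9, C3 and C8. The ring nitrogen N10 is neutral, and C8, carrying the acetyl group, is a stereocentre.

Counted from the separated molecules: electronic energies, gas phase, geometries from B3LYP-D3(BJ)/def2-SVP throughout. This step's barrier is 12.4 kcal/mol at B3LYP/def2-SVP and 4.4 kcal/mol at B3LYP-D3(BJ)/def2-SVP: it moves by -8.0 kcal/mol. In its class, 49 steps computed alike, the same change comes to -7.8 kcal/mol in the median and to between -9.4 kcal/mol and -6.9 kcal/mol in eight of ten: this step lies inside that span. For a next step computed alike expect the barrier at B3LYP-D3(BJ)/def2-SVP within 1.6 kcal/mol of its barrier at B3LYP/def2-SVP plus the class's median: in the class itself that held for eight of ten or more of the steps. With nothing added this step's barriers at B3LYP/def2-SVP and at B3LYP-D3(BJ)/def2-SVP lie 8.0 kcal/mol apart; adding the median gives 4.6 kcal/mol and leaves 0.2 kcal/mol: within the allowance. This step is one of the 49 steps counted.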